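Question: for `C[N+:6](=[CH2:4])[C-:5](C#N)[C:8](C(F)(F)F)=[O:1]>>C[N:6]1[CH2:4][O:1][C:8](C(F)(F)F)=[C:5]1C#N`, which bonds change, what is the barrier of the step, and what carries over to a next step of its class?

The bond to be made is C4-O1, and it joins the methylene carbon C4 to the carbonyl oxygen O1. As drawn, from left to right, this step is a ring closure of an acyl azomethine ylide to a 4-oxazoline. In the reactant `[CH2:4]=[N+:6](C)[C-:5](C#N)[C:8](=[O:1])C(F)(F)F`, N6 carries the formal positive charge, a methyl group, a double bond to C4 and a single bond to C5. C5 carries the formal negative charge, a cyano group and a single bond to C8. C8 is the carbonyl carbon and also bears a trifluoromethyl group. The five atoms C4, N6, C5, C8 and O1 form an open chain with C4 and O1 at its ends. N6-C4 drops to a single bond, C8-O1 drops to a single bond, and C5-C8 rises to a double bond. The product `C[N:6]1[CH2:4][O:1][C:8](C(F)(F)F)=[C:5]1C#N` is a neutral five-membered ring, with the methylene C4 now between N6 and O1, and with the trifluoromethyl group on C8 and the cyano group on C5 at the ends of the ring double bond.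

Geometries from B3LYP-D3(BJ)/def2-SVP; on them electronic energies in the gas phase, barriers from the reactant at its lowest located minimum. The barrier of this step: 10.8 kcal/mol at B3LYP/def2-SVP; 11.0 kcal/mol at B3LYP-D3(BJ)/def2-SVP; the move, +0.2 kcal/mol. The median move among 55 steps of its class computed alike is -0.1 kcal/mol; eight of ten of those steps lie between -0.8 kcal/mol and +0.4 kcal/mol: this step lies inside that span. A small median move, -0.1 kcal/mol: the allowance is what to mind; what carries over to a next step computed alike is the barrier at B3LYP/def2-SVP plus the class's median, with an allowance of 0.7 kcal/mol, as an estimate of the barrier at B3LYP-D3(BJ)/def2-SVP: it held in eight of ten or more of these steps. With no median added, this step's two barriers, 10.8 kcal/mol and 11.0 kcal/mol, are 0.2 kcal/mol apart; the sum comes to 10.7 kcal/mol with the median, 0.3 kcal/mol away: within the allowance; here the barrier at B3LYP/def2-SVP taken as it is lies nearer than the sum. This step is one of the 55 steps counted.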